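`Fc1cccc([C:8]#[N+:7][CH-:2]/[CH:1]=[CH:3]\[CH3:9])c1`

Reading the drawing: C8 bears a phenyl ring with a fluorine meta to it and is joined to N7 by a triple bond, while C9 is the methyl end of the chain, bonded to C3. The step as drawn: `Fc1cccc([C:8]#[N+:7][CH-:2]/[CH:1]=[CH:3]\[CH3:9])c1>>Fc1cccc(/[CH:8]=[N:7]/[CH:2]=[CH:1]\[CH:3]=[CH2:9])c1`. The step drawn here, read from left to right, is a [1,6] shift of hydrogen from a methyl group, cis to the dipole on the far carbon of the vinyl group, to the nitrile carbon of a C-vinyl nitrile ylide, giving a 2-azatriene. On the left, N7 carries the formal positive charge and C2 the formal negative charge; C2 bears one hydrogen and is linked to N7 and C1. C1 and C3 share the double bond of the vinyl group, each with one hydrogen. H9 is one of the three hydrogens on C9. H9-C9 breaks and H9-C8 forms, as H9 passes from C9 to C8. C9 ends as a methylene carbon with two hydrogens, and C9-C3 rises to a double bond. C3-C1 drops to a single bond, and C1-C2 rises to a double bond. The link between C8 and N7 is drawn double on the right, where the structure carries no formal charges. C8 there bears the aryl ring and the former H9. Every structure stays as optimised in the gas phase; a solvent model changes the energy alone; every barrier here is an electronic energy at B3LYP-D3(BJ)/def2-SVP; every barrier is taken from the reactant at its lowest located minimum. This step's barrier stands at 12.9 kcal/mol in a conductor-like polarizable continuum model of acetonitrile and at 13.4 kcal/mol in the SMD (solvation model based on density) continuum model of acetonitrile; the shift with the change of model is +0.5 kcal/mol. Across the 166 steps counted in this class, the median of the shifts is +0.6 kcal/mol, and +0.5 kcal/mol to +0.8 kcal/mol is the span of eight in ten; this step does not belong to those counted and lies at the lower edge of that span. If a further step of this class is in question, the estimate of the barrier in the SMD model of acetonitrile is the value in the conductor-like model of acetonitrile plus 0.6 kcal/mol; the margin that goes with the estimate is 0.2 kcal/mol, the farthest that the span runs from its median; the margin is as wide as the shift scatters in the class and says nothing of a model's accuracy. This step's barrier by the rule is 12.9 kcal/mol plus 0.6 kcal/mol, which is 13.5 kcal/mol; the calculation in the SMD model of acetonitrile gives 13.4 kcal/mol, a distance of 0.1 kcal/mol, inside the margin; had nothing been added, 0.5 kcal/mol would lie between the two.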